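`C[C:4](=O)[O:9]/[CH:3]=[CH:6]\[C:7](c1ccccn1)=[O:2]>>C[C:4](=O)[O:2]/[C:7](c1ccccn1)=[CH:6]\[CH:3]=[O:9]`

`C[Si](C)(C)C[C:7](/[CH:6]=[CH:3]\[O:9][C:4](C)=O)=[O:2]>>C[Si](C)(C)C/[C:7](=[CH:6]/[CH:3]=[O:9])[O:2][C:4](C)=O`

One class holds both reactions shown: taken from left to right as drawn, either one is a 1,5-shift of an acyl group between the two oxygens of an enol ester of a 1,3-dicarbonyl compound.

The single change between the two structures is the group on C7: the 2-pyridyl member bears a 2-pyridyl ring there, the (trimethylsilyl)methyl member a (trimethylsilyl)methyl group. On the left-hand side of each reaction stands a ketone with C7 as its carbonyl carbon and O2 as its carbonyl oxygen; C7 is joined to C6, C6 is double-bonded to C3, and C3 carries the acetyl group through O9, with C4 as the acetyl carbon. On the right-hand side stands an aldehyde with C3 as its carbonyl carbon and O9 as its carbonyl oxygen, and the acetyl group is attached to C7 through O2. The O2-C4 bond is new on the right-hand side, and the O9-C4 bond is gone. C3-O9 and C7-C6 each rise to a double bond; O2-C7 and C6-C3 each drop to a single bond. On both sides the changed group stands on C7, an atom whose bonds to O2 and C6 change, and next to O2, one end of the new bond. In the 2-pyridyl member a ring carbon is bonded to C7; in the (trimethylsilyl)methyl member a methylene carbon is bonded to C7, and the silicon atom stands two bonds from C7.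

Structures are not part of the comparison: reactants and products are the gas-phase ones in both media; for both members the reaction energy is taken between the reactant and the product, each at its lowest located minimum, right-hand side less left-hand side; the four reaction energies are electronic energies, computed at B3LYP-D3(BJ)/def2-SVP; lower means further towards the negative; at 1.0 kcal/mol or less apart, two reaction energies are too close to call. The 2-pyridyl member has a reaction energy of 2.0 kcal/mol in the gas phase, the (trimethylsilyl)methyl member one of 1.0 kcal/mol; the two differ by 1.0 kcal/mol: too close to call. In a conductor-like polarizable continuum model of toluene, 2.3 kcal/mol is computed as the reaction energy of the 2-pyridyl member, 0.9 kcal/mol as that of the (trimethylsilyl)methyl member; the difference comes to 1.4 kcal/mol, and the lower value belongs to the (trimethylsilyl)methyl member. The (trimethylsilyl)methyl member's reaction energy less the 2-pyridyl member's equals the energy of an exchange on paper, in which the (trimethylsilyl)methyl member's reaction runs forwards and the 2-pyridyl member's backwards. From the gas phase to the conductor-like model of toluene, +0.3 kcal/mol is the shift of the 2-pyridyl member's reaction energy and -0.1 kcal/mol that of the (trimethylsilyl)methyl member's; the difference between the two changes by 0.4 kcal/mol, from -1.0 kcal/mol to -1.4 kcal/mol. In this class, where 292 pairs of 222 reactions are counted, 0.2 kcal/mol is the median size of a difference's change, 0.1 kcal/mol that of a reaction energy's shift; in eight pairs out of ten the change is 0.4 kcal/mol or less; 76 pairs can be ranked in the gas phase, and in the conductor-like model of toluene the ranking is unchanged in 63, reversed in none and lost, as too close, in 13; the pairs counted for the class include this pair. If a pair is a new one of this class, carry the difference in the gas phase over unchanged; eight times out of ten the difference in the conductor-like model of toluene lies within 0.4 kcal/mol of that; in 63 of the 76 ranked pairs the lower member stays the same; in this class one reaction energy alone shifts no more than a difference changes: 0.1 kcal/mol against 0.2 kcal/mol in the median; agreement between the two settings is counted; the accuracy of the continuum model is a separate matter. This pair: a change of 0.4 kcal/mol in the difference, within the 0.4 kcal/mol that covers eight pairs in ten; no ranking can be given in the gas phase; in the conductor-like model of toluene the (trimethylsilyl)methyl member is the lower.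

How often such an estimate holds was counted on some computed cases of the class; for further cases it may hold less often.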